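The bonds to be made and broken are read from the drawn reaction, `C=C[C:9]#[N+:2][O-:6].CC[C:1]#[C:8]C(=O)OC>>C=C[c:9]1[n:2][o:6][c:8](C(=O)OC)[c:1]1CC`. The step drawn here, read from left to right, is a 1,3-dipolar cycloaddition of a nitrile oxide to an alkyne. Two bonds form, C9-C1 and O6-C8, and no bond between labelled atoms breaks. The left side holds two separate molecules. The first, `C=C[C:9]#[N+:2][O-:6]`, is a nitrile oxide in which C9 is triple-bonded to N2; N2 carries a formal positive charge, and O6, singly bonded to N2, carries a formal negative charge. C9 also bears a vinyl group. The second, `CC[C:1]#[C:8]C(=O)OC`, is an alkyne with C1 triple-bonded to C8; C1 bears an ethyl group, and C8 bears a methyl ester group through the ester's carbonyl carbon. The right side holds one molecule, `C=C[c:9]1[n:2][o:6][c:8](C(=O)OC)[c:1]1CC`, an isoxazole. Its ring of five atoms runs C9, N2, O6, C8, C1 and closes back on C9. C9-N2 and C1-C8 are triple bonds on the left; in the ring, written with alternating bonds, each is a double bond. The product is drawn with no formal charges on N2 and O6. The comparison is of electronic energies in the gas phase; a reaction energy is the difference between the separate, relaxed molecules of the two sides; one set of geometries, optimised at B3LYP-D3(BJ)/def2-SVP, serves both levels. This step's reaction energy reads -78.9 kcal/mol at M06-2X/def2-TZVP and -83.8 kcal/mol at ωB97M-V/def2-TZVP; that is a shift of -4.9 kcal/mol. Within the class, over 231 counted steps, the shift has a median of -4.8 kcal/mol, eight of ten from -5.4 kcal/mol to -3.9 kcal/mol; among those counted, this step lies inside that span. For a further step in this class, take 4.8 kcal/mol off the value at M06-2X/def2-TZVP, and the result estimates its reaction energy at ωB97M-V/def2-TZVP, usually to within 0.9 kcal/mol, as far as that span reaches from the median; the margin is on the shift between the two levels alone, not on how accurate either level is. On this step: -78.9 kcal/mol less 4.8 kcal/mol gives -83.7 kcal/mol; the calculation at ωB97M-V/def2-TZVP has -83.8 kcal/mol, a gap of 0.1 kcal/mol, inside the margin.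

How often such an estimate holds was counted on some computed cases of the class; for further cases it may hold less often.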